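Student: When somebody quotes "the barrier" for this rearrangement, which number do they mean?

Tutor: Let us begin with the molecule, `C[N:4]([CH2:1][CH:7]=[CH2:3])[C:5]([N+](=O)[O-])=[CH2:6]`. The nitrogen N4 carries a methyl group, an allyl group that starts at C1, and the alkene carbon C5. C5 bears a nitro group and is doubly bonded to the methylene end C6. The allyl group runs from C1 through C7 to the terminal carbon C3. To reach `C/[N:4]=[C:5](/[N+](=O)[O-])[CH2:6][CH2:3][CH:7]=[CH2:1]`, C6-C3 forms and N4-C1 breaks. C5-N4 rises to a double bond, and so does C1-C7. C6-C5 drops to a single bond, and so does C7-C3. At the transition state the reacting atoms form a ring of six atoms, in a boat shape.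

How high is the climb to that saddle point, and how does the figure depend on the way it is quoted? A convention comes before any value: the level is ωB97M-V/def2-TZVP//B3LYP-D3(BJ)/def2-SVP in the gas phase and the energies are given in electronic energy, unless something else is named; a barrier is counted from the reactant at its lowest located minimum. Under that convention the calculation finds a barrier in electronic energy above the reactant at its lowest located minimum at ωB97M-V/def2-TZVP//B3LYP-D3(BJ)/def2-SVP in the gas phase that comes to 42.3 kcal/mol.

Now we go through the kinds of energy in turn. With the vibrational ground level included, going from electronic energy to electronic energy with zero-point energy at B3LYP-D3(BJ)/def2-SVP in the gas phase lowers the barrier, counted from the reactant at its lowest located minimum, by 1.5 kcal/mol. For the thermal part, going from electronic energy to enthalpy at B3LYP-D3(BJ)/def2-SVP in the gas phase lowers the barrier, counted from the reactant at its lowest located minimum, by 1.9 kcal/mol. The same saddle point also has a barrier in free energy (harmonic, 1 atm) above the reactant at its lowest located minimum at ωB97M-V/def2-TZVP//B3LYP-D3(BJ)/def2-SVP in the gas phase that comes to 41.8 kcal/mol.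

What about the softest vibrations? In the treatment after Grimme, the entropy of each vibration lies between that of a harmonic oscillator and that of a free rotor, closer to the rotor the softer the vibration is, while zero-point energy and enthalpy stay harmonic. Treated in this way, the step has a barrier in free energy (low modes after Grimme, 1 atm) above the reactant at its lowest located minimum at ωB97M-V/def2-TZVP//B3LYP-D3(BJ)/def2-SVP in the gas phase that comes to 41.4 kcal/mol.

Next we keep the geometries and change the level of theory. Side by side, the barrier in electronic energy above the reactant at its lowest located minimum in the gas phase, always with the saddle point and the minima on both sides as optimised at B3LYP-D3(BJ)/def2-SVP, comes to 37.8 kcal/mol at B3LYP-D3(BJ)/def2-SVP, 38.5 kcal/mol at B3LYP/6-31G(d), 41.5 kcal/mol at PBE0-D3(BJ)/def2-SVP, 42.9 kcal/mol at ωB97X-D/6-311+G(d,p) and 42.3 kcal/mol at ωB97M-V/def2-TZVP. Against the level of the geometry itself, going from B3LYP-D3(BJ)/def2-SVP to PBE0-D3(BJ)/def2-SVP//B3LYP-D3(BJ)/def2-SVP, in electronic energy in the gas phase, raises the barrier, counted from the reactant at its lowest located minimum, by 3.7 kcal/mol. Likewise, going from B3LYP-D3(BJ)/def2-SVP to ωB97X-D/6-311+G(d,p)//B3LYP-D3(BJ)/def2-SVP, in electronic energy in the gas phase, raises the barrier, counted from the reactant at its lowest located minimum, by 5.1 kcal/mol.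

The standard state remains, and for it the computed value is a barrier in free energy (harmonic, 1 M) above the reactant at its lowest located minimum at ωB97M-V/def2-TZVP//B3LYP-D3(BJ)/def2-SVP in the gas phase that comes to 41.8 kcal/mol.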